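Two closures are open to the vinylketene `C[C:9](=[C:8]=O)[CH:7]=[C:6](C)C`, and both draw on the same four carbon atoms, C6, C7, C8 and C9. On path 1 one new bond forms, C6-C8, joining the dimethyl-bearing alkene terminus to the ketene carbonyl carbon. In the drawn structures C9-C8 drops to a single bond, C9-C7 rises to a double bond, and C6-C7 drops to a single bond. The result is the cyclobutenone `C[C:9]1=[CH:7][C:6](C)(C)[C:8]1=O`, a single four-membered ring. On path 2 two new bonds form across the same set of atoms, C9-C6 and C7-C8. Here C9-C8 drops to a single bond and C6-C7 drops to a single bond as well. The product `CC1(C)C2C(=O)C21C` is a bicyclic ketone in which two three-membered rings share one edge. In each case the reacting atoms form a ring of four atoms at the transition state.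

The structures leave several matters open. How close have the termini come at each saddle point? On path 2, which of the two new bonds has come further? How high is each barrier from the common reactant, and what becomes of the charge on the carbon atoms that take part?

Geometry is taken up before energy. For path 1 the calculation gives C6-C8 measuring 2.11 Å at the transition state of path 1. For path 2 there are two distances to weigh, and the calculation finds that C9-C6 at the transition state of path 2, 2.18 Å, is longer than C7-C8, 1.60 Å. For everything that concerns the progress of bonds and the distribution of charge, the bond orders are of Wiberg's kind, in the IAO basis and the charges are IAO charges, at B3LYP-D3(BJ)/def2-SVP. By that count, C7-C8 is further along than C9-C6 at the transition state of path 2. As for the place of the saddle points along their paths, the calculation finds that the transition state is central in both paths.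

The energies need a convention: energies are given in electronic energy at ωB97M-V/def2-TZVP//B3LYP-D3(BJ)/def2-SVP in the gas phase, unless something else is named, and a barrier is counted from the minimum at the reactant end of the path. According to the calculation, from path 1 to path 2 the barrier in electronic energy above the minimum at the reactant end of the path at ωB97M-V/def2-TZVP//B3LYP-D3(BJ)/def2-SVP in the gas phase goes up by 28.2 kcal/mol, from 30.5 kcal/mol to 58.7 kcal/mol. On this basis the calculation finds that path 1 is favoured over path 2, of the paths computed. This verdict covers the two closures examined and says nothing about other channels open to the same reactant.

The ends of the two paths are also of interest. The calculation finds that the reaction energy in electronic energy between the minima at the two ends of the path at ωB97M-V/def2-TZVP//B3LYP-D3(BJ)/def2-SVP in the gas phase on path 2, 18.1 kcal/mol, is higher than that on path 1, -2.5 kcal/mol.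

What distinguishes the two transition states electronically? The ketene carbon is one place to look. The calculation assigns a charge of 0.37 e on C8 at the transition state of path 1. For the other closure it assigns a charge of 0.33 e on C8 at the transition state of path 2, next to a charge of -0.17 e on C7 and a charge of -0.11 e on C9. The dimethyl-bearing terminus C6 takes part in bond formation on both paths, to C8 on path 1 and to C9 on path 2. The calculation finds that the charge on C6 at the transition state of path 1, -0.03 e, is more negative than that at the transition state of path 2, 0.14 e. With only two members, what can be said is limited to how this one quantity is paired across the two closures. Does the charge on C6 go along with the barrier here? In this pair the lower barrier in electronic energy above the minimum at the reactant end of the path at ωB97M-V/def2-TZVP//B3LYP-D3(BJ)/def2-SVP in the gas phase goes with the more negative charge on C6 at the transition state.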